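The forecaster saw the structures and was told which bonds change. It saw no number from the calculation. The step as drawn is `FC(F)[CH2:1][OH:7].COC[N:6]=[CH2:5]>>FC(F)[CH:1]=[O:7].COC[NH:6][CH3:5]`.

As drawn, from left to right, this step is an uncatalysed transfer of two hydrogens from an alcohol to an imine.

Partner A is `[OH:7][CH2:1]C(F)F`, which bears C1, H7, O7 and H1, and partner B is `[CH2:5]=[N:6]COC`, which bears C5 and N6.

What can be read off the drawing? C1 carries the difluoromethyl group, H1 and the oxygen O7, and O7 carries H7. N6 carries the methoxymethyl group and is double-bonded to C5, a methylene end. Two bonds form, H1-C5 and H7-N6, and two break, H1-C1 and O7-H7. C1-O7 rises to a double bond, and C5-N6 drops to a single bond. The products are `O=CC(F)F` and `CNCOC`.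

What should the groups do to the two hydrogens on their way across? The forecaster reasoned that the difluoromethyl group on C1 would make H1 a poorer hydride. The same group should make the hydroxyl proton more acidic, and that proton should pass readily to the basic nitrogen N6. The forecaster expected H1 to stand roughly midway between C1 and C5 at the transition state. It expected H7 to be slightly further across from O7.

What of the barrier and the place of the transition state on the path? The forecaster argued that a transfer of this sort would demand reorganisation with both hydrogens part-way across. The forecaster reasoned that this need would set the height of the barrier. A roughly thermoneutral step with both transfers part-way along should have a central transition state, in the forecaster's view.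

How high is the barrier, then? Unless something else is named, barriers are counted from the complex of the two partners and given in free energy (low modes after Grimme, 1 M), in the gas phase, at ωB97X-D/def2-SVP//B3LYP-D3(BJ)/def2-SVP. The calculation gives a barrier of 32.6 kcal/mol at ωB97X-D/def2-SVP//B3LYP-D3(BJ)/def2-SVP in the gas phase, in free energy (low modes after Grimme, 1 M), above the complex of the two partners. The blind forecast of 32.0 kcal/mol for the barrier in free energy (low modes after Grimme, 1 M) above the complex of the two partners at ωB97X-D/def2-SVP//B3LYP-D3(BJ)/def2-SVP in the gas phase lies 0.6 kcal/mol under the calculated value and counts as a hit.

What separates the two ends of the path? The step carries a 4.3 kcal/mol reaction energy at ωB97X-D/def2-SVP//B3LYP-D3(BJ)/def2-SVP in the gas phase, in free energy (low modes after Grimme, 1 M), between the minima at the two ends of the path.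

Which pair of frontier orbitals lies closer? Partner A has the HOMO of partner A at -7.9 eV at B3LYP-D3(BJ)/def2-SVP and the LUMO of partner A at 1.4 eV at B3LYP-D3(BJ)/def2-SVP. Partner B has the HOMO of partner B at -6.8 eV at B3LYP-D3(BJ)/def2-SVP and the LUMO of partner B at -0.3 eV at B3LYP-D3(BJ)/def2-SVP. The gap from the HOMO of partner A to the LUMO of partner B at B3LYP-D3(BJ)/def2-SVP, 7.6 eV, is smaller than the gap from the HOMO of partner B to the LUMO of partner A at B3LYP-D3(BJ)/def2-SVP, 8.3 eV.

Where does the hydrogen bound for carbon stand? The amine at the end of the path has an H1-C5 distance of 1.12 Å at the product end of the path, and the optimised saddle structure has an H1-C5 distance of 1.56 Å at the transition state. The forecast of 1.45 Å for H1-C5 is 0.11 Å shorter than the calculated value.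

And the hydrogen bound for nitrogen? The alcohol end of the path has an O7-H7 distance of 0.99 Å at the reactant end of the path, and the saddle structure has an O7-H7 distance of 1.42 Å at the transition state. The forecast of 1.20 Å for O7-H7 is 0.22 Å shorter than the calculated value.

What of the two partner bonds of these hydrogens? On the carbon of partner A the computed geometry runs from an H1-C1 distance of 1.11 Å at the reactant end of the path to an H1-C1 distance of 1.25 Å at the transition state. On the nitrogen of partner B the saddle structure has an H7-N6 distance of 1.12 Å, set against an H7-N6 distance of 1.02 Å at the product end of the path.

One question remains, the place of the transition state on the path. By bond order is meant the Wiberg bond order in the IAO basis, by charge the IAO charge, at B3LYP-D3(BJ)/def2-SVP. For the hydrogen passing between the carbons, H1-C5 stands at 32% of its change in bond order at the transition state, and H1-C1 stands at 34% of its change in bond order. For the hydrogen passing from oxygen to nitrogen, H7-N6 stands at 66% of its change in bond order, and O7-H7 stands at 68% of its change in bond order. The bond order of H1-C5 at the transition state, 0.30, is smaller than that of H7-N6, 0.64, and the bond order of H1-C1 at the transition state, 0.62, is larger than that of O7-H7, 0.25. By both distance and bond order, H1 stands nearer to C1 than the roughly midway position that the forecaster expected. Between the heavy atoms, the saddle structure has a bond order of 1.30 for C1-O7 at the transition state and a bond order of 1.47 for C5-N6. Between the partners, partner B has given up 0.08 e of charge at the transition state, and partner A has taken up 0.08 e of charge at the transition state.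

The path has a single stage. Along the path H1-C5 lags behind H7-N6, and along the path H1-C1 lags behind O7-H7. The four forming and breaking bonds have made 50% of their change in bond order on average at the transition state. The blind forecast that the transition state would be central holds: this is a central transition state.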